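Bonds to make and break in `n1n(-c2ccccc2)nc(c1)/[CH:3]=[N:4]/c1ccc(F)cc1.[OH:11][C:10](=O)[C@H]1[N:6](/[CH:8]=[CH:1]/C)CCC1>>c1(-n2ncc([C@H:3]([NH:4]c3ccc(cc3)F)[C@@H:1](C)/[CH:8]=[N+:6]3/CCC[C@H]3[C:10]([O-:11])=O)n2)ccccc1`: C3-C1 forms, N4-H11 forms, H11-O11 breaks. C3 is the imine carbon and N4 the imine nitrogen, with the fluorophenyl ring on it. C1 is the enamine carbon bearing the methyl group, and C8 is the enamine carbon bonded to N6, the proline nitrogen. H11 is the acidic hydrogen of the carboxylic acid group, bonded to O11 in the reactant and to N4 in the product. In the product C8-C1 turns into a single bond, N6-C8 turns into a double bond and N4-C3 drops to a single bond. N6 carries a formal positive charge in the product, O11 a formal negative one.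

The change drawn is an addition of a proline enamine to an imine.

How high is the saddle point between reactants and product? Which kind of energy is meant, and what serves as zero?

Convention for these notes: the measure is gas-phase electronic energy, from the isolated molecules, save where noted. The neural network potential OrbMol v2 produced coordinates and energies. For this saddle point the calculation shows a barrier of 3.8 kcal/mol, in electronic energy, above the separate molecules. A single initial conformer stands behind the barrier.

Now the kind of energy. Low modes after Grimme, for later me: each vibration's entropy lies between that of a harmonic oscillator and that of a free rotor, and the softer the vibration, the closer to the rotor, with zero-point energy and enthalpy kept harmonic. The barrier counted from the separate molecules rises by 16.9 kcal/mol as free energy (Grimme's treatment of low modes, 298 K, 1 atm) takes the place of electronic energy. The saddle point then stands at a barrier of 20.7 kcal/mol, in free energy, above the separated molecules.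

Next, a second zero for the count: the two molecules lying together in one minimum. With that zero the saddle point has a barrier of 17.9 kcal/mol, in electronic energy, above the two partners' complex. Counting from the partners' complex instead of the separate molecules puts 14.1 kcal/mol on the electronic barrier. The other kind of energy on this zero gives a barrier of 19.6 kcal/mol, in free energy, above the complex of both partners.

This step has a reaction energy of 1.1 kcal/mol, in electronic energy, from the first minimum to the last (the zero here is the complex, not the separated molecules). The potential aims to copy ωB97M-V with def2-TZVPD. To agree with DFT on similar steps, the energy of the saddle point was lowered by three tenths of a kcal/mol.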